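A: Take the groups next to the metal in this step: `[RhH:4]<-1(<-[C-]#[O+])(<-[P:1](c2ccccc2)(C)C)(<-[C-]#[O+])<-[CH2:2]=[CH:5]1CNc1nnc(-c2cc(ccc2O)-c2c(cc(cc2)F)F)o1>>[Rh:4](<-[P:1](C)(c1ccccc1)C)(<-[C-]#[O+])([C@H:5]([CH3:2])CNc1oc(nn1)-c1cc(-c2ccc(F)cc2F)ccc1O)<-[C-]#[O+]`

B: At the start Rh4 bears dimethylphenylphosphine and two carbon monoxide ligands. H4 and the alkene carbons C2 and C5 fill the other places, and C5 carries a methylene arm to an amine nitrogen, then an oxadiazole ring, a phenol ring and a difluorophenyl ring.

A: Energies and structures were produced by the neural network potential OrbMol v2. What happens in the step?

B: What happens here is a hydride shift from rhodium to the end carbon of a bound alkene.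

A: Which bonds change, and how does the alkene sit?

B: In the drawing C2-H4 forms while Rh4-H4 and Rh4-C2 break. At the start the alkene lies across the line from Rh4 to H4, so its turn is part of the climb.

A: What did the forecast make of that?

B: The forecaster had the drawing, the kind of step and a note on the starting form, and no number. It reasoned that the electron-saturated metal had to turn the alkene into line with the Rh4-H4 bond before H4 could reach C2, giving up much of the electron donation from metal to alkene that the carbonyl ligands already competed for, and that this turn would add its own cost to the climb. The shift itself looked easy, because the non-directional orbital of hydrogen could keep bonding to both partners and the electron-rich phosphine made the hydride mobile. Delivering H4 to the terminal C2 left the metal on the substituted C5, a secondary alkyl crowding the phosphine, which pushed the barrier slightly above that of the linear route. The unsaturated alkyl at the end lost the side-on hold and gained a carbon-hydrogen bond and a metal-carbon bond; these changes seemed almost to cancel, and unsaturation and crowding left it slightly uphill, even if a weak contact from the side-arm nitrogen recovered some energy. The saddle point was pictured as a compact arrangement, with Rh4-H4 stretched only a little and C2-H4 still far from its final length.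

A: What did the calculation do?

B: One arrangement of the ligands was computed. OrbMol v2 was fitted to ωB97M-V/def2-TZVPD, and a small network taught at that level on similar steps corrected the electronic energies.

A: What stays outside those energies?

B: The electronic energies include no zero-point energy, while a hydrogen moves in this step.

A: Energies are gas-phase electronic energy, counted from the starting minimum.

B: This step has a barrier that comes to 17.8 kcal/mol.

A: The barrier rests on a single starting conformer.

B: The guess of 12.0 kcal/mol for the barrier was 5.8 kcal/mol too low. The step ends 5.2 kcal/mol below its start, leaving a barrier of 23.0 kcal/mol for the way back.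

A: The guess of 3.0 kcal/mol for end minus start turned out 8.2 kcal/mol too high. And the geometry?

B: At the start Rh4-H4 is 1.56 Å, at the transition state 1.63 Å, and at the saddle point Rh4-C2 is 2.27 Å. At the transition state C2-H4 is 1.61 Å, at the end 1.09 Å. At the saddle point C5-C2 measures 1.42 Å; it is 1.39 Å at the start and 1.53 Å at the end. Rh4-C5 stands at 2.16 Å at the transition state, and the angle Rh4-H4-C2 measures 89° in the transition state.

A: The guess for C2-H4 in the transition state, 1.70 Å, proved 0.09 Å too long.

B: For Rh4-H4 at the transition state the guess, 1.63 Å, equals what was computed.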